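`COC(=O)[N-:8][N+:4](C)=[CH2:3].N#CC[C:1]#[CH:6]>>COC(=O)[N:8]1[N:4](C)[CH2:3][CH:6]=[C:1]1CC#N`

`C[N+:4](=[CH2:3])[N-:8]C(=O)C(F)(F)F.N#CC[C:1]#[CH:6]>>C[N:4]1[CH2:3][CH:6]=[C:1](CC#N)[N:8]1C(=O)C(F)(F)F`

One class holds both reactions shown: taken from left to right as drawn, either one is a 1,3-dipolar cycloaddition of an azomethine imine to an alkyne.

Swap the methoxy group of the methoxy member for a trifluoromethyl group and you have the trifluoromethyl member; that swap is the one change between the two drawings. On the left-hand side of each stand two molecules. One is the azomethine imine: the methylene carbon C3 is double-bonded to N4, which carries a methyl group and a formal positive charge, and N4 is bonded to N8, which carries a formal negative charge and an acyl group. The other is the alkyne, the same in both members, with its terminal carbon C6 triple-bonded to C1 and a cyanomethyl group on C1. On the right-hand side of each stands one molecule, with a five-membered ring and no formal charges. The ring runs N8, N4, C3, C6, C1 and back to N8. C3-C6 forms, and N8-C1 forms. C3-N4 drops to a single bond. C6-C1 is a triple bond on the left and a double bond on the right. Every pair of atoms bonded on the left is still bonded on the right.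

The changed group sits on the carbonyl carbon attached to N8. That carbon is next to an atom whose bonds change, so the group itself is one atom further off, on both sides of the arrow. On the right-hand side the carbonyl carbon lies outside the ring, on the ring atom N8.

Which member has the lower, that is the more negative, reaction energy is said only for differences above 1.0 kcal/mol; a reaction energy is, for both members, the difference between the separate, relaxed molecules of the two sides, left-hand side subtracted from right-hand side; structures are not part of the comparison: reactants and products are those optimised at B3LYP-D3(BJ)/def2-SVP for both levels; the reaction energies compared are electronic ones, for the gas phase.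

At M06-2X/def2-TZVP the reaction energy of the methoxy member is -67.6 kcal/mol and that of the trifluoromethyl member -58.2 kcal/mol: a difference of 9.4 kcal/mol, and the methoxy member lies lower.

The methoxy member's reaction energy at ωB97M-V/def2-TZVP amounts to -71.0 kcal/mol, the trifluoromethyl member's to -61.7 kcal/mol; the difference comes to 9.3 kcal/mol, and the lower value belongs to the methoxy member.

The difference, the trifluoromethyl member's reaction energy less the methoxy member's, is itself a reaction energy: that of a formal exchange, the trifluoromethyl member's reaction run forwards and the methoxy member's run backwards.

As the level changes, the methoxy member's reaction energy shifts by -3.4 kcal/mol, the trifluoromethyl member's by -3.5 kcal/mol; that takes the difference from +9.4 kcal/mol to +9.3 kcal/mol: a change of 0.1 kcal/mol.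

From 92 reactions of this class 79 pairs were formed and counted: a reaction energy shifts by 3.1 kcal/mol in the median, a difference by 0.3 kcal/mol (sizes only); eight in ten differences change by 0.5 kcal/mol at most; 60 pairs can be ranked at M06-2X/def2-TZVP, and at ωB97M-V/def2-TZVP the ranking is unchanged in 59, reversed in none and lost, as too close, in 1; that count includes this pair.

For a pair of the class that was not counted, the difference at M06-2X/def2-TZVP is kept as the estimate at ωB97M-V/def2-TZVP, with 0.5 kcal/mol either way covering eight cases out of ten; the lower member stays the lower in 59 of 60 pairs that can be ranked; for a single reaction energy the median shift is 3.1 kcal/mol, two times the difference's 0.3 kcal/mol or more; what is measured is the change of level, not the error of either level.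

The rule, applied to this pair, misses by 0.1 kcal/mol, within the 0.5 kcal/mol allowed; the ranking is the same both times: the methoxy member lies lower at M06-2X/def2-TZVP and at ωB97M-V/def2-TZVP.

How often such an estimate holds was counted on some computed cases of the class; for further cases it may hold less often.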